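Whoever sees only the structures looks at once at the five-membered ring in `Fc1ccc(-c2ccc([C:5]3=[CH:1][C:7](=[O:6])[C:9](=[O:4])[O:2]3)cc2)cc1>>Fc1ccc(-c2ccc([C:5]([CH:1]=[C:7]=[O:6])=[O:2])cc2)cc1.[C-:9]#[O+:4]`. As drawn, from left to right, this step is a loss of carbon monoxide from a furan-2,3-dione to an alpha-oxoketene. The ring holds O2, C5, C1, C7 and C9. C9 carries O4 and is bonded to O2 and to C7, and C7 carries O6. C5 carries the aryl group. On the right of the arrow, C9 and O4 stand alone as a diatomic, O2 is the ketone oxygen on C5, and C7 with O6 is the end of the ketene. O2-C9 and C9-C7 are the two bonds that must break.

What has to be known before anything else is how the two breaks relate, and what they cost. The forecaster reasoned that both bonds would go in a single event. It argued that the release of so stable a diatomic should help the step. It thought that conjugation with the aryl group on the product side should lower the barrier a little. From this it fixed a figure for the barrier.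

Then the bonds, one at a time. The forecaster judged that O2-C9 would be the weaker bond, being of the ester type, a mistaken premise, since an ester's acyl-oxygen bond is normally stronger than a bond between carbonyl carbons. It expected the lone pairs on O2 to assist the cleavage as they developed into the carbonyl of the aryl ketone, and it expected a long stretch there at the saddle point. The forecaster reasoned that C9-C7, a bond between two carbonyl carbons, should lag and stretch less. With one bond advanced and the other only partly so, the transition state should stand at a central position. The forecaster assumed too that the step would release energy once carbon monoxide had departed, and it concluded on central.

Each of these claims can be put to the test. Does a saddle point join the two sides? The calculation locates one, with a single imaginary frequency of 257i cm-1.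

How far does the first of the two bonds stretch to get there? The ring starts with O2-C9 measuring 1.39 Å at the reactant end of the path, and the saddle point has O2-C9 measuring 2.07 Å at the transition state. The forecast of 2.00 Å for O2-C9 came out 0.07 Å too short, which counts as a hit.

The same question goes to the other bond. The optimised reactant has C9-C7 measuring 1.56 Å at the reactant end of the path, and the saddle point has C9-C7 measuring 2.09 Å at the transition state. The forecast of 1.75 Å for C9-C7 came out 0.34 Å too short.

Which of the two carries the motion across the saddle point? Here O2-C9 makes up 35% of the stretching of the two breaking bonds in the imaginary mode, while C9-C7 makes up 65% of the stretching of the two breaking bonds in the imaginary mode.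

How high does that geometry lie? Energies are given in electronic energy at ωB97M-V/def2-TZVP//B3LYP-D3(BJ)/def2-SVP in the gas phase, unless something else is named, and a barrier is counted from the reactant at its lowest located minimum. Does the height hang on the method chosen? With the saddle point and the minima on both sides kept as optimised at B3LYP-D3(BJ)/def2-SVP, the barrier in electronic energy above the reactant at its lowest located minimum in the gas phase comes to 28.7 kcal/mol at B3LYP-D3(BJ)/def2-SVP, 29.5 kcal/mol at M06-2X/def2-TZVP, 32.8 kcal/mol at PBE0-D3(BJ)/def2-TZVP, 29.5 kcal/mol at ωB97X-D/6-311+G(d,p) and 28.2 kcal/mol at ωB97M-V/def2-TZVP. The blind forecast of 32.0 kcal/mol for the barrier in electronic energy above the reactant at its lowest located minimum at ωB97M-V/def2-TZVP//B3LYP-D3(BJ)/def2-SVP in the gas phase came out 3.8 kcal/mol too high.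

And the step as a whole? It carries a 14.4 kcal/mol reaction energy in electronic energy between the separate, relaxed molecules of the two sides at ωB97M-V/def2-TZVP//B3LYP-D3(BJ)/def2-SVP in the gas phase. The forecaster's guess that the step would release energy does not hold in electronic energy at this level.

What remains is the look of the transition state, and lengths alone leave that open. The bond orders are of Wiberg's kind, in the IAO basis and the charges are IAO charges, at B3LYP-D3(BJ)/def2-SVP. How much of each breaking bond is left? The bond order of C9-C7 at the transition state, 0.35, is larger than that of O2-C9, 0.25. Around the ring, the saddle point shows an O2-C5 bond order of 1.55 at the transition state, a C7-C1 bond order of 1.45 and a C1-C5 bond order of 1.20. The two carbon-oxygen bonds outside the ring show a C9-O4 bond order of 2.39 and an O6-C7 bond order of 1.95.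

Does charge shift on the way? For the ring oxygen, the calculation has O2 with a charge of -0.32 e at the reactant end of the path and O2 with a charge of -0.42 e at the transition state. The departing carbon has C9 with a charge of 0.47 e at the reactant end of the path and C9 with a charge of 0.27 e at the transition state. Its ring neighbour has C7 with a charge of 0.29 e at the reactant end of the path and C7 with a charge of 0.43 e at the transition state.

How far along is each breaking bond, then? O2-C9 has covered 76% of the way to its product bond order, and C9-C7 has covered 60% of the way to its product bond order. At the transition state, O2-C9 is further along than C9-C7, and along the path O2-C9 changes before C9-C7. Along the path the bonds change in one stage. The two breaking bonds have made 68% of their change in bond order on average at the transition state. The blind forecast that the transition state would be central does not hold: the transition state is late.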